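`C[C@H:1]1[C:9](=[O:3])[CH2:4][CH:7]=[C:5]1c1ccc(Cl)cc1>>C/[CH:1]=[C:5](\c1ccc(Cl)cc1)[CH:7]=[CH2:4].[C-:9]#[O+:3]`

`C[C@H:1]1[C:9](=[O:3])[CH2:4][CH:7]=[C:5]1C(F)(F)F>>C/[CH:1]=[C:5](\C(F)(F)F)[CH:7]=[CH2:4].[C-:9]#[O+:3]`

Read from left to right, both reactions drawn here are of one class: each is a cheletropic loss of carbon monoxide from a cyclic ketone to a diene.

One swap separates the two structures: the group on C5. The 4-chlorophenyl member has a benzene ring there, with chlorine para to the point of attachment; the trifluoromethyl member has a carbon bearing three fluorines. Everything else in the drawings is the same for both. Each reactant is a five-membered cyclic ketone, with C1, C9, C4, C7 and C5 in that order around the ring and C5 joined back to C1. C9 is the carbonyl carbon, double-bonded to O3. C1 carries a methyl group and one hydrogen, C4 is a methylene, and C5-C7 is the ring double bond. C1-C9 and C4-C9 break, and no bond forms. C5-C7 drops to a single bond, while C1-C5 and C7-C4 each rise to a double bond and C9-O3 rises to a triple bond. The changed group sits on C5, which is no end of a breaking bond but is directly joined to C1, an end of C1-C9. C5 is also an atom of both C1-C5 and C5-C7. Products: carbon monoxide, from C9 and O3, and an open-chain diene that runs from the methylene end C4 through C7, then C5 with the changed group, to C1 with its methyl group.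

Both members' barriers are counted from the reactant at its lowest located minimum; gaps of 1.0 kcal/mol or less are left uncalled; the level B3LYP-D3(BJ)/def2-SVP and the gas phase hold for every barrier here; both kinds of energy are asked on one set of geometries, optimised at B3LYP-D3(BJ)/def2-SVP, with the harmonic frequencies from there; the free energies are for 298.15 K, each molecule taken as an ideal gas at 1 atm. In electronic energy the calculation gives 53.6 kcal/mol for the 4-chlorophenyl member and 52.1 kcal/mol for the trifluoromethyl member; the gap is 1.5 kcal/mol, and the lower barrier is the trifluoromethyl member's. In free energy one finds a barrier of 50.6 kcal/mol for the 4-chlorophenyl member and of 49.2 kcal/mol for the trifluoromethyl member, a gap of 1.4 kcal/mol with the trifluoromethyl member as the lower. The barriers move by -3.0 kcal/mol for the 4-chlorophenyl member and by -2.9 kcal/mol for the trifluoromethyl member between electronic energy and free energy; the gap between the two, counted as the trifluoromethyl member's barrier less the 4-chlorophenyl member's, changes from -1.5 kcal/mol to -1.4 kcal/mol, by 0.1 kcal/mol. Across 320 counted pairs of 264 reactions in this class, a single barrier moves by a median of 3.0 kcal/mol, the gap of a pair by a median of 0.3 kcal/mol, signs left aside; eight of ten gaps keep within 0.8 kcal/mol; the order that is called in electronic energy, in 131 pairs, stands in free energy in 111, is turned round in none and is too close to call in 20; this pair is one of those counted. As for a further pair of this class, the estimate of the gap in free energy is the gap in electronic energy, to within 0.8 kcal/mol in eight cases of ten; against a gap's 0.3 kcal/mol, a barrier's own median move is 3.0 kcal/mol: twice as much or more; none of these numbers says how accurate the harmonic treatment is. This pair's gap moves by 0.1 kcal/mol, within the 0.8 kcal/mol that eight of ten keep; the trifluoromethyl member has the lower barrier in electronic energy and in free energy alike: the order holds.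

How often such an estimate holds was counted on some computed cases of the class; for further cases it may hold less often.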